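Question: for the step `C/[CH:2]=[CH:5]/OC(F)(F)F.N#Cc1cccc([C:1](=[O:10])[O:3][OH:7])c1>>C[C@H:2]1[C@H:5](OC(F)(F)F)[O:7]1.N#Cc1cccc([C:1]([OH:10])=[O:3])c1`, how high is the barrier and what does the transition state look like?

The forecaster could see the structures, the bonds that change, the level, the medium and the question; it could see no number of the calculation. The step drawn here, read from left to right, is an epoxidation of an alkene by a peracid (the Prilezhaev reaction). Partner A is `C/[CH:2]=[CH:5]/OC(F)(F)F`, which bears C2 and C5, and partner B is `N#Cc1cccc([C:1](=[O:10])[O:3][OH:7])c1`, which bears C1, O3, O7, H7 and O10. In partner A, C2 bears a methyl group and C5 bears an oxygen that carries the trifluoromethyl group. Partner B has a cyano group on its aromatic ring. In partner B, C1 holds O10 by a double bond and O3 by a single bond, and O3 is joined to O7, which bears H7. As drawn, C2-O7, C5-O7 and H7-O10 form, while O7-O3 and O7-H7 break.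

The forecaster reasoned that the lone pairs of the oxygen on C5 would raise the electron density of the double bond. It thought that the trifluoromethyl group would drain some of that density away. The forecaster argued that the cyano group should make O7 a better electrophile. It concluded that both effects should lower the barrier compared with a plain alkene and an unsubstituted peracid.

The forecaster reasoned that the ether oxygen would stabilise positive charge on C5. It expected O7 to close on C2 first, and it expected C5 to lag behind. The forecaster expected the proton to move from O7 to O10 only once O7-O3 had mostly given way. It concluded that O7-H7 should stay almost unstretched at the transition state. The forecaster pictured the forming carbon-oxygen bonds as still long and the proton as unmoved at that point. It concluded that the transition state should be early.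

Energies come first in the answer. Unless something else is named, an energy here is an electronic energy at PBE0-D3(BJ)/def2-SVP on geometries from B3LYP-D3(BJ)/def2-SVP in the gas phase and a barrier is counted from the separated molecules. For the two sides of the step, the calculation has a -58.8 kcal/mol reaction energy at PBE0-D3(BJ)/def2-SVP//B3LYP-D3(BJ)/def2-SVP in the gas phase, in electronic energy, between the separate, relaxed molecules of the two sides. The height of the saddle point comes next. Level after level on the same structures (the saddle point and the minima on both sides, from B3LYP-D3(BJ)/def2-SVP), the barrier in electronic energy above the separated molecules in the gas phase reads 12.0 kcal/mol at B3LYP-D3(BJ)/def2-SVP, 27.0 kcal/mol at M06-2X/def2-TZVP, 17.0 kcal/mol at PBE0-D3(BJ)/def2-TZVP, 20.8 kcal/mol at ωB97X-D/6-311+G(d,p) and 15.5 kcal/mol at PBE0-D3(BJ)/def2-SVP. The blind forecast of 12.0 kcal/mol for the barrier in electronic energy above the separated molecules at PBE0-D3(BJ)/def2-SVP//B3LYP-D3(BJ)/def2-SVP in the gas phase proved 3.5 kcal/mol too low.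

On the cost of reaching that structure, the electronic distortion energy of partner B at B3LYP-D3(BJ)/def2-SVP in the gas phase, 26.5 kcal/mol, is larger than that of partner A, 3.2 kcal/mol. The same structure has an electronic interaction energy of -17.7 kcal/mol between the two distorted partners at the transition state at B3LYP-D3(BJ)/def2-SVP in the gas phase.

Now the geometry of the saddle point. The optimised structure has a C2-O7 distance of 2.03 Å at the transition state, on the way to a C2-O7 distance of 1.46 Å at the product end of the path. The blind forecast of 2.00 Å for C2-O7 at the transition state proved 0.03 Å too short, which counts as a hit. At C5 the computed structure shows a C5-O7 distance of 2.18 Å, on the way to a C5-O7 distance of 1.40 Å at the product end of the path. For the peroxide link, the path runs from an O7-O3 distance of 1.42 Å at the reactant end of the path to an O7-O3 distance of 1.83 Å at the transition state. On the receiving side of the hydrogen stands an H7-O10 distance of 1.63 Å. The bond that H7 leaves shows an O7-H7 distance of 0.99 Å at the reactant end of the path and an O7-H7 distance of 1.01 Å at the transition state. The forecast of 1.02 Å for O7-H7 proved 0.01 Å too long, which counts as a hit.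

Charge and bond order remain. By bond order is meant the Wiberg bond order in the IAO basis, by charge the IAO charge, at B3LYP-D3(BJ)/def2-SVP. Between the two molecules, partner A has given up 0.35 e of charge at the transition state, and partner B has taken up 0.35 e of charge at the transition state.

How far has each bond come? At the two carbons, C2-O7 has covered 36% of the way to its product bond order at the transition state, and C5-O7 has covered 25% of the way to its product bond order. At the peroxide link, O7-O3 has covered 47% of the way to its product bond order. For the hydrogen, O7-H7 has covered 9% of the way to its product bond order, and H7-O10 has covered 12% of the way to its product bond order. On average the several forming and breaking bonds stand at 26% of their change in bond order. The blind forecast that the transition state would be early holds: the saddle point is early. With the geometries unchanged, a better level, ωB97M-V/def2-TZVP, gives this step a barrier of 23.1 kcal/mol.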